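The question is how high the barrier of the step `C[N+:5](=[CH2:3])[N-:8]C(=O)C(F)(F)F.C[C:1]#[C:7]Br>>C[N:5]1[CH2:3][C:1](C)=[C:7](Br)[N:8]1C(=O)C(F)(F)F` stands and what its transition state looks like. The forecaster could see the structures of both partners, the bonds that change, the level and the medium; it could see no number of the calculation. The step drawn here, read from left to right, is a 1,3-dipolar cycloaddition of an azomethine imine to an alkyne. Partner A is `[CH2:3]=[N+:5](C)[N-:8]C(=O)C(F)(F)F`, which bears C3, N5 and N8, and partner B is `C[C:1]#[C:7]Br`, which bears C1 and C7. In partner A, N5 carries a methyl group and is double-bonded to the methylene carbon C3, while N8 carries the trifluoroacetyl group. N5 bears the formal positive charge and N8 the formal negative one. In partner B, C1 carries a methyl group and C7 carries bromine, with a triple bond between them. As drawn, C3-C1 and N8-C7 form. In the same step C3-N5 drops to a single bond and C1-C7 drops to a double bond. The product is a five-membered ring.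

The forecaster reasoned that the trifluoroacetyl group would pull electron density out of partner A, and that C3 would be the more electrophilic end and N8 a weaker nucleophile. It reasoned that the bromine on C7 would donate into the triple bond and place the nucleophilic character on C1. So the forecaster expected C3-C1 to be the shorter of the two forming bonds at the transition state, and it guessed a length for each. The forecaster reasoned that the acyl group and the bromine should each ease the climb, while a weakly polarised triple bond and the bending of the alkyne should add to it. It guessed one figure for the electronic barrier above the complex. Finally, the forecaster reasoned that both forming bonds would still be long while the alkyne would already be bent, and it concluded that the transition state should sit in the middle of the path.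

The geometry of the saddle point comes first. The optimised structure has C3-C1 at 2.14 Å at the transition state. The forecast of 2.20 Å for C3-C1 was 0.06 Å too long, which counts as a hit. For the bond at the nitrogen end, the calculation has N8-C7 at 2.54 Å. The forecast of 2.45 Å for N8-C7 was 0.09 Å too short, which counts as a hit. The finished ring has C3-C1 at 1.51 Å at the product end of the path and N8-C7 at 1.42 Å.

Energies are the second part of the answer. Here the level is PBE0-D3(BJ)/def2-TZVP//B3LYP-D3(BJ)/def2-SVP in the gas phase, energies are told in electronic energy and a barrier is measured from the complex of the two partners, save where something else is named. Next come the frontier orbitals of the two partners. The gap from the HOMO of partner B to the LUMO of partner A at B3LYP-D3(BJ)/def2-SVP, 4.7 eV, is smaller than the gap from the HOMO of partner A to the LUMO of partner B at B3LYP-D3(BJ)/def2-SVP, 7.3 eV. Then the cost of reshaping each partner. The electronic distortion energy of partner A at B3LYP-D3(BJ)/def2-SVP in the gas phase, 12.7 kcal/mol, is smaller than that of partner B, 14.0 kcal/mol. Against that cost stands an electronic interaction energy of -17.1 kcal/mol between the two distorted partners at the transition state at B3LYP-D3(BJ)/def2-SVP in the gas phase. The ring closure comes with a -51.5 kcal/mol reaction energy at PBE0-D3(BJ)/def2-TZVP//B3LYP-D3(BJ)/def2-SVP in the gas phase, in electronic energy, between the minima at the two ends of the path. Now the height of the pass in the calculation. Keeping the structures of the saddle point and of the minima on both sides as B3LYP-D3(BJ)/def2-SVP gave them, the barrier in electronic energy above the complex of the two partners in the gas phase is 18.8 kcal/mol at B3LYP-D3(BJ)/def2-SVP, 19.5 kcal/mol at B3LYP/6-31G(d), 22.3 kcal/mol at M06-2X/def2-TZVP, 21.3 kcal/mol at ωB97M-V/def2-TZVP and 17.6 kcal/mol at PBE0-D3(BJ)/def2-TZVP. The blind forecast of 15.0 kcal/mol for the barrier in electronic energy above the complex of the two partners at PBE0-D3(BJ)/def2-TZVP//B3LYP-D3(BJ)/def2-SVP in the gas phase was 2.6 kcal/mol too low.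

What remains is the place of the saddle point along the path. The charges are IAO charges and the bond orders are of Wiberg's kind, in the IAO basis, at B3LYP-D3(BJ)/def2-SVP. The forming bonds show a bond order of 0.35 for C3-C1 at the transition state and a bond order of 0.17 for N8-C7. The old multiple bonds stand at a bond order of 1.40 for C3-N5 and a bond order of 2.42 for C1-C7. Along the path the bonds change in one stage. C3-C1 has covered 35% of the way to its product bond order at the transition state, and N8-C7 has covered 16% of the way to its product bond order. On average the two forming bonds stand at 26% of their change in bond order. The blind forecast that the transition state would be central does not hold: this is an early transition state. On the same geometries the more reliable ωB97M-V/def2-TZVP gives this step a reaction energy of -48.0 kcal/mol.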